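`C[C:7]1(C)[S:9][CH:8]=[CH:4][CH:1]=[C:3]1c1cccc([N+](=O)[O-])c1`

C7 carries two methyl groups and is bonded to S9 and to C3. C3 carries a phenyl ring with a nitro group, while C1, C4 and C8 each carry one hydrogen. The step as drawn is `C[C:7]1(C)[S:9][CH:8]=[CH:4][CH:1]=[C:3]1c1cccc([N+](=O)[O-])c1>>C[C:7](C)=[C:3](c1cccc([N+](=O)[O-])c1)/[CH:1]=[CH:4]\[CH:8]=[S:9]`.

As drawn, from left to right, this step is a six-electron ring opening of a 2H-thiopyran, in which the bond from sulfur to the saturated ring carbon breaks, to an open-chain thiocarbonyl compound with a cis middle double bond.

Which bonds have to change? S9-C7 breaks. In the same step C7-C3 rises to a double bond, S9-C8 rises to a double bond and C1-C4 rises to a double bond, while C3-C1 drops to a single bond and C4-C8 drops to a single bond.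

What should the structures lead one to expect? The forecaster reasoned that the two methyl groups on C7 would stabilise the new double bond there. It reasoned that the nitrophenyl ring on C3 would lie in conjugation with the open chain. The forecaster thought that the sulfur-carbon bond would be long and weak enough to stretch easily. It expected the new carbon-sulfur double bond to be weak and the open thiocarbonyl product to be high in energy. The opening should therefore cost energy, and the forecaster judged that the gains at C7 and C3 would temper that cost. The barrier should benefit from the same assistance.

How high is the barrier, then? Energies are given in electronic energy at ωB97M-V/def2-TZVP//B3LYP-D3(BJ)/def2-SVP in the gas phase, unless something else is named, and a barrier is counted from the reactant at its lowest located minimum. The calculation finds a barrier of 30.6 kcal/mol in electronic energy above the reactant at its lowest located minimum at ωB97M-V/def2-TZVP//B3LYP-D3(BJ)/def2-SVP in the gas phase. The blind forecast of 27.0 kcal/mol for the barrier in electronic energy above the reactant at its lowest located minimum at ωB97M-V/def2-TZVP//B3LYP-D3(BJ)/def2-SVP in the gas phase was 3.6 kcal/mol too low.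

What happens to that number when the kind of energy changes? Zero-point energy comes first, giving a barrier of 29.4 kcal/mol in electronic energy with zero-point energy above the reactant at its lowest located minimum at ωB97M-V/def2-TZVP//B3LYP-D3(BJ)/def2-SVP in the gas phase. Enthalpy brings a barrier of 29.4 kcal/mol in enthalpy above the reactant at its lowest located minimum at ωB97M-V/def2-TZVP//B3LYP-D3(BJ)/def2-SVP in the gas phase. The free energy of activation is the difference in free energy between the transition state and the reactant. In its plain form it comes to a barrier of 29.2 kcal/mol in free energy (harmonic, 1 atm) above the reactant at its lowest located minimum at ωB97M-V/def2-TZVP//B3LYP-D3(BJ)/def2-SVP in the gas phase. The treatment of low modes brings a barrier of 29.2 kcal/mol in free energy (low modes after Grimme, 1 atm) above the reactant at its lowest located minimum at ωB97M-V/def2-TZVP//B3LYP-D3(BJ)/def2-SVP in the gas phase. The other standard state comes with a barrier of 29.2 kcal/mol in free energy (harmonic, 1 M) above the reactant at its lowest located minimum at ωB97M-V/def2-TZVP//B3LYP-D3(BJ)/def2-SVP in the gas phase, and with both changes there is a barrier of 29.2 kcal/mol in free energy (low modes after Grimme, 1 M) above the reactant at its lowest located minimum at ωB97M-V/def2-TZVP//B3LYP-D3(BJ)/def2-SVP in the gas phase. On the geometry's own footing, going from electronic energy to free energy (harmonic, 1 atm) at B3LYP-D3(BJ)/def2-SVP in the gas phase lowers the barrier, counted from the reactant at its lowest located minimum, by 1.4 kcal/mol.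

And with other functionals on the same geometries? The barrier in electronic energy above the reactant at its lowest located minimum in the gas phase, always with the saddle point and the minima on both sides as optimised at B3LYP-D3(BJ)/def2-SVP, comes to 22.7 kcal/mol at B3LYP-D3(BJ)/def2-SVP, 28.5 kcal/mol at M06-2X/6-31G(d), 27.7 kcal/mol at PBE0-D3(BJ)/def2-TZVP and 30.6 kcal/mol at ωB97M-V/def2-TZVP. Going from B3LYP-D3(BJ)/def2-SVP to M06-2X/6-31G(d)//B3LYP-D3(BJ)/def2-SVP, in electronic energy in the gas phase, raises the barrier, counted from the reactant at its lowest located minimum, by 5.8 kcal/mol. Going from B3LYP-D3(BJ)/def2-SVP to PBE0-D3(BJ)/def2-TZVP//B3LYP-D3(BJ)/def2-SVP, in electronic energy in the gas phase, raises the barrier, counted from the reactant at its lowest located minimum, by 5.0 kcal/mol.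

Does a surrounding continuum matter? Going from the gas phase to a conductor-like polarizable continuum model of acetonitrile at B3LYP-D3(BJ)/def2-SVP, in electronic energy, moves the barrier, counted from the reactant at its lowest located minimum, by 0.4 kcal/mol, which counts as about the same, and going from the gas phase to the SMD (solvation model based on density) continuum model of acetonitrile at B3LYP-D3(BJ)/def2-SVP, in electronic energy, moves the barrier, counted from the reactant at its lowest located minimum, by 0.5 kcal/mol, which counts as about the same. Going from the gas phase to a conductor-like polarizable continuum model of toluene at B3LYP-D3(BJ)/def2-SVP, in electronic energy, moves the barrier, counted from the reactant at its lowest located minimum, by 0.2 kcal/mol, which counts as about the same, and going from the gas phase to the SMD (solvation model based on density) continuum model of toluene at B3LYP-D3(BJ)/def2-SVP, in electronic energy, moves the barrier, counted from the reactant at its lowest located minimum, by 0.5 kcal/mol, which counts as about the same.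

Where does the step lead? The path ends at a 23.9 kcal/mol reaction energy in electronic energy between the minima at the two ends of the path at ωB97M-V/def2-TZVP//B3LYP-D3(BJ)/def2-SVP in the gas phase. The geometry's own functional gives an 18.9 kcal/mol reaction energy in electronic energy between the minima at the two ends of the path at B3LYP-D3(BJ)/def2-SVP in the gas phase. The relaxed partners show a 19.5 kcal/mol reaction energy in electronic energy between the separate, relaxed molecules of the two sides at ωB97M-V/def2-TZVP//B3LYP-D3(BJ)/def2-SVP in the gas phase. The blind forecast of 9.0 kcal/mol for the reaction energy in electronic energy between the separate, relaxed molecules of the two sides at ωB97M-V/def2-TZVP//B3LYP-D3(BJ)/def2-SVP in the gas phase was 10.5 kcal/mol too low.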